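Straight off the drawing, groups at the reacting atoms: `Cl/[CH:6]=[CH:4]/[CH:7]=[CH2:2].N#C[C:5]#[C:9]C#N>>N#C[C:5]1=[C:9](C#N)[C@H:6](Cl)[CH:4]=[CH:7][CH2:2]1`. The diene `Cl/[CH:6]=[CH:4]/[CH:7]=[CH2:2]` carries one chlorine, on its end carbon C6, and only hydrogens on C4, C7 and C2; C2 is a methylene end. The alkyne `N#C[C:5]#[C:9]C#N` has a cyano group on each of its two carbons, C5 and C9, so its two ends are alike as drawn. As drawn, from left to right, this step is a Diels-Alder reaction with an alkyne as the dienophile.

Note for later, the diene chain runs C6, C4, C7, C2: double bond, single bond, double bond. Its two ends are unlike. C6 bears chlorine and one hydrogen, and C2 bears two hydrogens. Across the C4-C6 double bond, the chlorine and C7 stand trans as drawn. C4 and C7 each bear one hydrogen.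

Two bonds form: C2-C5 and C6-C9, each joining a diene end to an alkyne carbon. C4-C6 drops to a single bond, C2-C7 drops to a single bond, and C7-C4 rises to a double bond. C5-C9, a triple bond in the alkyne, is a double bond in the product. At the saddle point the reacting atoms form a ring of six atoms: C2, C5, C9, C6, C4 and C7.

What is new in `N#C[C:5]1=[C:9](C#N)[C@H:6](Cl)[CH:4]=[CH:7][CH2:2]1` is a six-membered carbon ring. C5 and C9 each bear their cyano group on a ring double bond. C6 is now a stereocentre with chlorine and hydrogen, drawn as one configuration, and C2 is a ring methylene.

The geometries come from B3LYP-D3(BJ)/def2-SVP; the barriers, electronic energies in the gas phase, count from the separated molecules. This step's barrier is 11.5 kcal/mol at B3LYP-D3(BJ)/def2-SVP and 13.8 kcal/mol at B3LYP-D3(BJ)/def2-TZVP: it moves by +2.3 kcal/mol. The 78 steps of its class computed alike show +2.5 kcal/mol in the median for that change, eight of ten between +1.6 kcal/mol and +3.1 kcal/mol: this step lies inside that span. What to allow for on a next step of this class computed alike: 0.9 kcal/mol around the barrier at B3LYP-D3(BJ)/def2-SVP with the class's median added, as in eight of ten or more of these steps. This step's own sum, 14.0 kcal/mol, misses its barrier at B3LYP-D3(BJ)/def2-TZVP by 0.2 kcal/mol: within the allowance.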